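In `C=CC[N:6]=[N+:9]=[N-:5].CS(=O)(=O)/[CH:4]=[CH:8]/C>>C=CC[N:6]1[N:9]=[N:5][C@@H:8](C)[C@@H:4]1S(C)(=O)=O`, two bonds have to be made: N6-C4 and N5-C8. C4-C8 drops to a single bond, and N6-N9 drops to a single bond as well. N9 stands between N6 and N5 in the azide and in the product. N6 carries the allyl group, C4 the methylsulfonyl group and C8 the methyl group, and the allyl double bond is drawn alike on both sides. As drawn, from left to right, this step is a 1,3-dipolar cycloaddition of an azide to an alkene.

At which level was the saddle point located? The saddle point and the minima on both sides were optimised at B3LYP-D3(BJ)/def2-SVP in gas phase, and every other level in this text is a single point on those geometries. At the saddle point the reacting atoms form a ring of five atoms, N6, N9, N5, C8 and C4. Three questions are open. How high is the barrier at the level of the geometry? What do the other levels give for it, and for the reaction energy? How far does each barrier stand from the one at the level of the geometry?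

What follows is electronic energy at B3LYP-D3(BJ)/def2-SVP in the gas phase, with each barrier counted from the separated molecules, wherever nothing else is named. For this step the calculation gives a 7.5 kcal/mol barrier at B3LYP-D3(BJ)/def2-SVP in the gas phase, in electronic energy, above the separated molecules.

What comes out when only the basis set is exchanged? The single points yield a 9.2 kcal/mol barrier at B3LYP-D3(BJ)/6-31G(d)//B3LYP-D3(BJ)/def2-SVP in the gas phase, in electronic energy, above the separated molecules.

Two levels remain, and both carry a new functional on a new basis set. The one named here first brings a 19.4 kcal/mol barrier at M06-2X/def2-TZVP//B3LYP-D3(BJ)/def2-SVP in the gas phase, in electronic energy, above the separated molecules. The other brings a 20.4 kcal/mol barrier at ωB97X-D/def2-TZVP//B3LYP-D3(BJ)/def2-SVP in the gas phase, in electronic energy, above the separated molecules.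

Now the reaction energy, from the azide and the alkene to the ring product `C=CCN1N=N[C@@H](C)[C@@H]1S(C)(=O)=O`. The starting value is a reaction energy of -34.7 kcal/mol at B3LYP-D3(BJ)/def2-SVP in the gas phase, in electronic energy, between the separate, relaxed molecules of the two sides. Exchanging the basis set alone brings a reaction energy of -34.0 kcal/mol at B3LYP-D3(BJ)/6-31G(d)//B3LYP-D3(BJ)/def2-SVP in the gas phase, in electronic energy, between the separate, relaxed molecules of the two sides. The remaining two single points yield a reaction energy of -29.8 kcal/mol at M06-2X/def2-TZVP//B3LYP-D3(BJ)/def2-SVP in the gas phase, in electronic energy, between the separate, relaxed molecules of the two sides and a reaction energy of -30.2 kcal/mol at ωB97X-D/def2-TZVP//B3LYP-D3(BJ)/def2-SVP in the gas phase, in electronic energy, between the separate, relaxed molecules of the two sides.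

That leaves the distance of each barrier from the one at the level of the geometry, taken in the same order. Set against B3LYP-D3(BJ)/def2-SVP, B3LYP-D3(BJ)/6-31G(d)//B3LYP-D3(BJ)/def2-SVP raises the barrier, counted from the separated molecules, by 1.7 kcal/mol; both barriers are in electronic energy in the gas phase. Next, set against B3LYP-D3(BJ)/def2-SVP, M06-2X/def2-TZVP//B3LYP-D3(BJ)/def2-SVP raises the barrier, counted from the separated molecules, by 11.9 kcal/mol; both barriers are in electronic energy in the gas phase. And then, set against B3LYP-D3(BJ)/def2-SVP, ωB97X-D/def2-TZVP//B3LYP-D3(BJ)/def2-SVP raises the barrier, counted from the separated molecules, by 12.9 kcal/mol; both barriers are in electronic energy in the gas phase.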